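`Br[C:3]#[N+:4][O-:9].CO/[CH:8]=[CH:1]/[N+](=O)[O-]`

Five atoms make up the ring in which everything happens: C3, N4 and O9 from one molecule, C8 and C1 from the other. To name the players, partner A is `[O-:9][N+:4]#[C:3]Br`, which bears C3, N4 and O9, and partner B is `CO/[CH:8]=[CH:1]/[N+](=O)[O-]`, which bears C1 and C8. Reading the drawn structures, C3-C8 forms and O9-C1 forms, and these two new bonds close a five-membered ring in `CO[C@H:8]1[C:3](Br)=[N:4][O:9][C@@H:1]1[N+](=O)[O-]`. In the drawing the C3-N4 triple bond goes down to a double bond, and C8-C1 drops to a single bond.

The neighbours of the reacting atoms are easy to list. C3 carries a bromine. C8 carries a methoxy group, and C1 carries a nitro group. The two ends of the alkene are therefore differently substituted, and so are the two ends of the three-atom unit. How close have the two pairs of atoms come at the top of the hill?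

The optimised saddle point shows 2.10 Å for C3-C8 and 2.29 Å for O9-C1 at the transition state. At the end of the journey the ring has C3-C8 measuring 1.52 Å at the product end of the path and O9-C1 measuring 1.39 Å. Distances are one gauge; bond orders are another, and here by bond order is meant the Wiberg bond order in the IAO basis, by charge the IAO charge, at B3LYP-D3(BJ)/def2-SVP. On that gauge the bond order of C3-C8 at the transition state, 0.35, is larger than that of O9-C1, 0.23. Where between starting materials and ring does this geometry lie? According to the calculation, this is an early transition state. Do the bonds change in separate phases? In the computed path, along the path the bonds change in one stage. As for the sequence, along the path C3-C8 changes before O9-C1.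

Does one molecule hand electrons to the other on the way up? The computed structure carries a net charge of -0.02 e on partner A at the transition state and a net charge of 0.02 e on partner B at the transition state.

Now the cost. For all energies, barriers are counted from the separated molecules; unless something else is named they are given in electronic energy, in the gas phase, at ωB97X-D/def2-SVP//B3LYP-D3(BJ)/def2-SVP. What does it take to bend each molecule into the shape it has at the saddle point? In the breakdown of the climb, the 19.6 kcal/mol of electronic energy to distort partner A, the 7.3 kcal/mol of electronic energy to distort partner B and the electronic interaction energy of -16.8 kcal/mol between them add up to the barrier of 10.1 kcal/mol in electronic energy above the separated molecules at B3LYP-D3(BJ)/def2-SVP in the gas phase. How high is the hill at the reference method? The calculation gives a barrier in electronic energy above the separated molecules at ωB97X-D/def2-SVP//B3LYP-D3(BJ)/def2-SVP in the gas phase that comes to 15.2 kcal/mol. Where does the step end? The ring closure comes out with a -45.3 kcal/mol reaction energy in electronic energy between the separate, relaxed molecules of the two sides at ωB97X-D/def2-SVP//B3LYP-D3(BJ)/def2-SVP in the gas phase.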